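A: Start with the drawn tert-butyl member, `C/[C:4](=[CH:2]/[C:3](=[O:6])C(F)(F)F)[O:1][C:5](=O)C(C)(C)C`. C5 is the ester carbon; it bears the tert-butyl group and is bonded to O1. O1 sits on C4, C4 is double-bonded to C2, and C2 is joined to C3, the ketone carbon that carries O6 and a trifluoromethyl group.

B: And the other member?

A: Its partner, `C/[C:4](=[CH:2]/[C:3](=[O:6])C(F)(F)F)[O:1][C:5](=O)c1c(F)c(F)c(F)c(F)c1F`, has the same backbone with a pentafluorophenyl group on C5.

B: Which bonds change?

A: O6-C5 forms and O1-C5 breaks. C3-C2 rises to a double bond, and C4-O1 rises to a double bond. O6-C3 drops to a single bond, and C2-C4 drops to a single bond. The varied group stands directly on C5, the atom at which the acyl group moves from O1 to O6.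

B: What would one expect from the structures alone?

A: The forecaster pictured C5 as tetrahedral at the transition state with bonds to both O1 and O6. The forecaster reasoned that the pentafluorophenyl ring would pull density away from C5 and would ease that tetrahedral state. It expected the tert-butyl group to push density onto C5 and to press on the tetrahedral carbon. It concluded that the pentafluorophenyl member would have the lower barrier. It also guessed a size for the gap between the two. Energies are given in electronic energy at ωB97M-V/def2-TZVP//B3LYP-D3(BJ)/def2-SVP in the gas phase, unless something else is named, and a barrier is counted from the reactant at its lowest located minimum. On the order of the two barriers, the blind forecast that the pentafluorophenyl member would have the lower barrier does not hold: the barrier in electronic energy above the reactant at its lowest located minimum at ωB97M-V/def2-TZVP//B3LYP-D3(BJ)/def2-SVP in the gas phase for the pentafluorophenyl member, 16.3 kcal/mol, is higher than that for the tert-butyl member, 14.6 kcal/mol. The blind forecast of 5.0 kcal/mol for the gap by which the pentafluorophenyl member would lie below the other, both barriers taken in electronic energy above the reactant at its lowest located minimum at ωB97M-V/def2-TZVP//B3LYP-D3(BJ)/def2-SVP in the gas phase, came out 6.7 kcal/mol too large.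

B: Then state the effect of the swap from one member to the other.

A: The barrier in electronic energy above the reactant at its lowest located minimum at ωB97M-V/def2-TZVP//B3LYP-D3(BJ)/def2-SVP in the gas phase of the pentafluorophenyl member lies 1.7 kcal/mol above that of the tert-butyl member.

B: Now each transition state, beginning with O6-C5, the bond that forms at the varied carbon.

A: Bond orders are Wiberg bond orders in the IAO basis, at B3LYP-D3(BJ)/def2-SVP. O6-C5 has made 42% of its change in bond order at the transition state of the tert-butyl member, and O6-C5 has made 47% of its change in bond order at the transition state of the pentafluorophenyl member.

B: And O1-C5, the bond that breaks?

A: At the transition state of the tert-butyl member, O6-C5 is less advanced than O1-C5. The two members are about the same in the mean share of their change in bond order that the two forming and breaking bonds have made and the share of its change in bond order that O1-C5 has made, all at the transition state.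

B: How evenly do the bonds change?

A: The synchronicity at the transition state of the tert-butyl member, 0.85, is smaller than that at the transition state of the pentafluorophenyl member, 0.94. As for the place on the path, the transition state is central in both members.

B: Where does the step end?

A: With the acyl group on O6, the reaction energy in electronic energy between the separate, relaxed molecules of the two sides at ωB97M-V/def2-TZVP//B3LYP-D3(BJ)/def2-SVP in the gas phase for the tert-butyl member, -0.4 kcal/mol, and that for the pentafluorophenyl member, 0.3 kcal/mol, are about the same.

B: And the barriers at the geometry's own level?

A: The barrier in electronic energy above the reactant at its lowest located minimum at B3LYP-D3(BJ)/def2-SVP in the gas phase for the tert-butyl member, 12.2 kcal/mol, is lower than that for the pentafluorophenyl member, 14.0 kcal/mol.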